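`Br[c:1]1[n:11][n:5][cH:7][n:4][n:10]1.CO[C:6]#[CH:2]>>CO[C:6]1=[CH:2][C@@H:7]2[N:5]=[N:11][C@@:1]1(Br)[N:10]=[N:4]2`

`Brc1ccc(-[c:1]2[n:11][n:5][cH:7][n:4][n:10]2)cc1.CO[C:6]#[CH:2]>>CO[C:6]1=[CH:2][C@H:7]2[N:5]=[N:11][C@:1]1(c1ccc(Br)cc1)[N:10]=[N:4]2`

Each of the two reactions drawn here, read from left to right, is a Diels-Alder reaction of an azine with an alkyne.

The one change between the two structures is the group on C1 of the azine: a bromine atom in the bromo member, a 4-bromophenyl group in the 4-bromophenyl member. That group is bonded to C1 through a carbon atom of its benzene ring, and its own bromine atom stands at the ring position opposite that carbon.

In each member the azine is a six-membered ring of four nitrogen atoms and two carbon atoms. Read around the ring, the atoms run C1, N11, N5, C7, N4, N10, and C7 carries a hydrogen atom. The partner is the same alkyne in both members, with a methoxy group on C6 and a hydrogen atom on C2.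

Two bonds form, the same in both members: C1-C6 and C7-C2. No bond breaks as drawn. C6-C2 drops from a triple to a double bond. C1-N10, C1-N11, N4-C7 and N5-C7 each drop to a single bond, while N10-N4 and N11-N5 each rise to a double bond. The changed group therefore sits directly on a reacting atom, one that gains a bond.

Each product is a bicyclic molecule with C1 and C7 as its bridgeheads, linked by three two-atom bridges: N11-N5, N10-N4 and C6-C2, each drawn as a double bond. C1 keeps the changed group, C7 its hydrogen atom and C6 its methoxy group.

Every barrier below is computed at B3LYP-D3(BJ)/def2-SVP in the gas phase; a gap is called only where it is larger than 1.0 kcal/mol; both kinds of energy are computed on one set of geometries, optimised at B3LYP-D3(BJ)/def2-SVP, with the harmonic frequencies from there; either member's barrier starts from the separated molecules; the free energies are for 298.15 K, each molecule taken as an ideal gas at 1 atm; two freely moving molecules have become one body at the saddle point, which trades translation and rotation for vibration, and the free energy counts this trade where the electronic energy does not.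

For the bromo member the barrier in electronic energy is 9.7 kcal/mol, for the 4-bromophenyl member it is 13.0 kcal/mol; between the two lies a gap of 3.3 kcal/mol, the bromo member being the lower.

The barriers in free energy are 23.4 kcal/mol for the bromo member and 24.7 kcal/mol for the 4-bromophenyl member; the gap is 1.3 kcal/mol, and the lower barrier is the bromo member's.

Going from electronic energy to free energy, the barrier of the bromo member moves by +13.7 kcal/mol, that of the 4-bromophenyl member by +11.7 kcal/mol; with its sign, as the 4-bromophenyl member's barrier less the bromo member's, the gap reads +3.3 kcal/mol and then +1.3 kcal/mol: a move of 2.0 kcal/mol.

For the 100 pairs counted in this class, which 84 reactions make up, barriers move by 13.5 kcal/mol in the median, gaps by 1.2 kcal/mol, each taken without its sign; in eight of ten pairs the gap moves by 1.8 kcal/mol at most; where the gap is called in electronic energy, in 46 pairs, the order holds in free energy in 28, turns in 1 and is too close to call in 17; the class's count takes in this pair too.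

When a further pair of the class is taken up, the gap in free energy is estimated as the gap in electronic energy, plus or minus 1.8 kcal/mol in eight cases of ten; a barrier by itself moves by 13.5 kcal/mol in the median, at least twice as far as a gap (1.2 kcal/mol); these numbers are on the change of the kind of energy alone, not on how true the harmonic treatment is.

This pair's gap moves by 2.0 kcal/mol, beyond the allowance of 1.8 kcal/mol; the bromo member has the lower barrier in electronic energy and in free energy alike: the order holds.

How often such an estimate holds was counted on some computed cases of the class; for further cases it may hold less often.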